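In `CCC(=O)[C:9](=[CH2:2])[CH2:4][O:8][S@@:5](C)=O>>CCC(=O)[C:9]([CH2:2][S@:5](C)(=O)=[O:8])=[CH2:4]`, the left side has a methylene carbon C4 bearing the oxygen O8, and O8 is joined to the sulfur S5, which also holds a methyl group and a second oxygen, doubly bonded. The step drawn here, read from left to right, is a [2,3] rearrangement of an allyl sulfinate to an allyl sulfone. C4 is joined to C9, an alkene carbon with no hydrogen on it. C9 carries the carbonyl carbon of an ethyl ketone, and its double bond runs to the terminal methylene carbon C2. On the right side, the sulfur is bonded to C2 through the new bond C2-S5, and the bond C4-O8 is lost. C9-C4 rises to a double bond, C2-C9 drops to a single bond, and O8-S5 rises to a double bond, which leaves S5 with two doubly bonded oxygens beside its methyl group. At the saddle point the reacting atoms C2, C9, C4, O8 and S5 form a ring of five atoms. The level is B3LYP-D3(BJ)/def2-SVP throughout, and the kind of energy is electronic; nothing was optimised in a solvent model: the gas-phase geometries are kept, and the energy in such a model is computed on them as they are; each barrier stands above the reactant at its lowest located minimum. The barrier of this step is 34.1 kcal/mol in the gas phase, 31.9 kcal/mol in a conductor-like polarizable continuum model of toluene: the change of medium shifts the barrier by -2.2 kcal/mol. Taking the 96 counted steps of the class together, the median of the shifts is -1.7 kcal/mol, and -2.4 kcal/mol to -1.4 kcal/mol is the span of eight in ten; this step is one of the counted; it lies within that span. For a further step that belongs to this class, the class's rule gives that step's barrier in the conductor-like model of toluene as the one in the gas phase less 1.7 kcal/mol, in most cases within 0.7 kcal/mol, the span's greatest distance from the median; the margin speaks of the shift alone and leaves open whether the continuum model is right. Taking this step as the case, 34.1 kcal/mol less 1.7 kcal/mol is 32.4 kcal/mol; the barrier computed in the conductor-like model of toluene is 31.9 kcal/mol, and that leaves 0.5 kcal/mol, inside the margin; had nothing been taken off, 2.2 kcal/mol would lie between the two.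

How often such an estimate holds was counted on some computed cases of the class; for further cases it may hold less often.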